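`CC[O:4][C@:7]1(CC(C)(C)C)[N:3]=[N:6]1>>CC[O:4][C:7]CC(C)(C)C.[N:3]#[N:6]`

`CC[O:4][C@@:7]1(COC(C)(C)C)[N:3]=[N:6]1>>CC[O:4][C:7]COC(C)(C)C.[N:3]#[N:6]`

Each of the two reactions drawn here, read from left to right, is a loss of dinitrogen from a diazirine to a carbene.

The single change between the two structures lies in one group: the tert-butyl member, drawn first, carries a tert-butyl group on its methylene carbon, and the tert-butoxy member carries a tert-butoxy group at that place. In the tert-butoxy member an oxygen atom stands between the methylene carbon and the quaternary carbon of the group; in the tert-butyl member these two carbons are bonded directly. Each molecule is a diazirine: a three-membered ring of C7, N3 and N6, with a double bond between the two nitrogens. C7 is the only ring carbon, and outside the ring it bears an ethoxy group, bonded through O4, and the methylene carbon. In both reactions C7-N3 and C7-N6 break, the ring opens, and no new bond forms between two atoms. N3-N6 rises to a triple bond. The changed group stands on no atom of a breaking bond but on a neighbour of one: the methylene carbon lies between it and C7. Each reaction yields dinitrogen, made of N3 and N6, and a carbene in which C7 keeps two bonds, to O4 and to the methylene carbon.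

Both kinds of energy are computed on one set of geometries, optimised at B3LYP-D3(BJ)/def2-SVP, with the harmonic frequencies from there; two barriers that lie 1.0 kcal/mol or less apart count as too close to call; a barrier means, for both members, the height above the reactant at its lowest located minimum; the numbers compared are barriers at B3LYP-D3(BJ)/def2-SVP in the gas phase; a zero-point-corrected energy holds the electronic energy and the zero-point energy of the harmonic vibrations. In electronic energy the barrier is 27.5 kcal/mol for the tert-butyl member and 25.6 kcal/mol for the tert-butoxy member; the gap is 1.9 kcal/mol, and the lower barrier is the tert-butoxy member's. In the zero-point-corrected energy the calculation gives 25.5 kcal/mol for the tert-butyl member and 23.2 kcal/mol for the tert-butoxy member: the two lie 2.3 kcal/mol apart, and the tert-butoxy member has the lower barrier. The barriers move by -2.0 kcal/mol for the tert-butyl member and by -2.4 kcal/mol for the tert-butoxy member between electronic energy and the zero-point-corrected energy; the tert-butoxy member's barrier less the tert-butyl member's makes a gap of -1.9 kcal/mol before the change and of -2.3 kcal/mol after, a move of 0.4 kcal/mol. Among 102 counted pairs that 78 reactions of the class form, barriers move by 2.3 kcal/mol in the median, gaps by 0.1 kcal/mol, each taken without its sign; in eight of ten pairs the gap moves by 0.2 kcal/mol at most; where the gap is called in electronic energy, in 60 pairs, the order holds in the zero-point-corrected energy in 58, turns in none and is too close to call in 2; this pair is one of those counted. Turning to a further pair of the class, the gap in electronic energy stands for the gap in the zero-point-corrected energy, give or take 0.2 kcal/mol in eight cases of ten; against a gap's 0.1 kcal/mol, a barrier's own median move is 2.3 kcal/mol: twice as much or more; none of these numbers says how accurate the harmonic treatment is. This pair's own move of the gap, 0.4 kcal/mol, lies beyond the 0.2 kcal/mol that covers eight cases of ten; the order of the two holds, with the tert-butoxy member the lower in electronic energy as in the zero-point-corrected energy.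

How often such an estimate holds was counted on some computed cases of the class; for further cases it may hold less often.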